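`C[c:5]1[n:7][n:10][cH:1][n:2][n:3]1.C[C:6]#[CH:9]`

A methyl group stands on C5 of the six-membered ring and a hydrogen on C1, opposite it, while N2, N3, N7 and N10 fill the other four ring positions. In the alkyne partner, C6 carries a methyl group and C9 a hydrogen. Drawn with these labels, the step is `C[c:5]1[n:7][n:10][cH:1][n:2][n:3]1.C[C:6]#[CH:9]>>C[C@@:5]12[N:7]=[N:10][C@@H:1]([N:2]=[N:3]1)[CH:9]=[C:6]2C`. The step drawn here, read from left to right, is a Diels-Alder reaction of an azine with an alkyne. C5-C6 and C1-C9 are the new bonds, so C5 and C1 become the bridgeheads of a bicyclic product. In that product, C6-C9, N3-N2 and N7-N10 are each drawn as a double bond. The new bond C5-C6 joins the two carbons that bear methyl groups.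

From these structures the forecaster reasoned that the four ring nitrogens pull density away from the ring carbons. The filled alkyne orbital would then feed the empty orbital of the ring. The methyl group on C5 should weaken that acceptor role and push the barrier upward. The forecaster argued that joining the two methyl-bearing carbons would raise the barrier further. For the overall energy, the forecaster reasoned that two new sigma bonds would outweigh the lost alkyne pi bond and the lost stabilization of the ring. The adduct should therefore lie clearly downhill.

How high is the climb? Unless the sentence names something else, read every energy as electronic energy at ωB97M-V/def2-TZVP on geometries from B3LYP-D3(BJ)/def2-SVP in the gas phase and every barrier as measured from the separated molecules. The calculation gives a 19.6 kcal/mol barrier in electronic energy above the separated molecules at ωB97M-V/def2-TZVP//B3LYP-D3(BJ)/def2-SVP in the gas phase. The blind forecast of 24.0 kcal/mol for the barrier in electronic energy above the separated molecules at ωB97M-V/def2-TZVP//B3LYP-D3(BJ)/def2-SVP in the gas phase was 4.4 kcal/mol too high.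

The count can also start from the complex that the two partners form. From that zero the saddle point stands at a 24.7 kcal/mol barrier in electronic energy above the complex of the two partners at ωB97M-V/def2-TZVP//B3LYP-D3(BJ)/def2-SVP in the gas phase. The distance between the two zeros can be read at the level of the geometries themselves. Counted from the complex of the two partners the barrier in electronic energy at B3LYP-D3(BJ)/def2-SVP in the gas phase is 6.9 kcal/mol higher than counted from the separated molecules. The depth of the complex is no sharp number here: in a double-zeta basis close partners borrow each other's basis functions, and that lowers both the complex and the transition state by a few kcal/mol against the separated molecules.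

Next comes the level of theory, with the separated molecules as the zero once again. The barrier in electronic energy above the separated molecules in the gas phase, always with the saddle point and the minima on both sides as optimised at B3LYP-D3(BJ)/def2-SVP, comes to 15.3 kcal/mol at B3LYP-D3(BJ)/def2-SVP, 13.8 kcal/mol at B3LYP-D3(BJ)/6-31G(d), 18.9 kcal/mol at ωB97X-D/def2-SVP and 19.6 kcal/mol at ωB97M-V/def2-TZVP. Set against the level of the geometries, from B3LYP-D3(BJ)/def2-SVP to B3LYP-D3(BJ)/6-31G(d)//B3LYP-D3(BJ)/def2-SVP the barrier, counted from the separated molecules, falls by 1.5 kcal/mol; both barriers are in electronic energy in the gas phase. The second comparison concerns the other double-zeta calculation, and from B3LYP-D3(BJ)/def2-SVP to ωB97X-D/def2-SVP//B3LYP-D3(BJ)/def2-SVP the barrier, counted from the separated molecules, rises by 3.6 kcal/mol; both barriers are in electronic energy in the gas phase.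

Solvent models come last, two for each of two media. The barrier, counted from the separated molecules, moves by 0.5 kcal/mol on the way from the gas phase into a conductor-like polarizable continuum model of acetonitrile, at B3LYP-D3(BJ)/def2-SVP, in electronic energy: the two values count as about the same. With the second model of that medium, the barrier, counted from the separated molecules, rises by 1.4 kcal/mol on the way from the gas phase into the SMD (solvation model based on density) continuum model of acetonitrile, at B3LYP-D3(BJ)/def2-SVP, in electronic energy. Turning to the other medium, the barrier, counted from the separated molecules, moves by 0.1 kcal/mol on the way from the gas phase into a conductor-like polarizable continuum model of toluene, at B3LYP-D3(BJ)/def2-SVP, in electronic energy: the two values count as about the same. Its second model adds that the barrier, counted from the separated molecules, rises by 2.6 kcal/mol on the way from the gas phase into the SMD (solvation model based on density) continuum model of toluene, at B3LYP-D3(BJ)/def2-SVP, in electronic energy.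

What remains is where the step leads. The path shows a -32.2 kcal/mol reaction energy in electronic energy between the minima at the two ends of the path at B3LYP-D3(BJ)/def2-SVP in the gas phase. The step has a -33.5 kcal/mol reaction energy in electronic energy between the minima at the two ends of the path at ωB97M-V/def2-TZVP//B3LYP-D3(BJ)/def2-SVP in the gas phase. The two sides show a -38.6 kcal/mol reaction energy in electronic energy between the separate, relaxed molecules of the two sides at ωB97M-V/def2-TZVP//B3LYP-D3(BJ)/def2-SVP in the gas phase. The blind forecast of -28.0 kcal/mol for the reaction energy in electronic energy between the separate, relaxed molecules of the two sides at ωB97M-V/def2-TZVP//B3LYP-D3(BJ)/def2-SVP in the gas phase was 10.6 kcal/mol too high.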